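`CC[N:6]=[N+:8]=[N-:7].C[C:4]#[C:3]c1ccccn1`

What can be read off the drawing before anything is computed? The ethyl group sits on N6, at one end of the azide, and N8 links N6 to the other end, N7. On the alkyne, C4 carries a methyl group and C3 carries a pyridine ring. The step as drawn is `CC[N:6]=[N+:8]=[N-:7].C[C:4]#[C:3]c1ccccn1>>CC[n:6]1[n:8][n:7][c:3](-c2ccccn2)[c:4]1C`. The step drawn here, read from left to right, is a 1,3-dipolar cycloaddition of an azide to an alkyne. Two bonds must form, N6-C4 and N7-C3. The product carries a ring of five atoms.

How hard should that be? The forecaster reasoned that an alkyl azide would be among the less reactive partners of its kind. The forecaster thought that an internal alkyne would react more slowly than a terminal one. The methyl group should hinder the approach a little, and the pyridine ring should lower the barrier a bit as a weak acceptor. And how far should the reaction run? The forecaster argued that two pi bonds would be traded for two new single bonds, and that conjugation with the pyridine ring would add to the gain. From this the forecaster expected a negative reaction energy.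

What must be fixed before any number means anything? The level is ωB97M-V/def2-TZVP//B3LYP-D3(BJ)/def2-SVP in the gas phase and the energies are given in electronic energy, unless something else is named; a barrier is counted from the separated molecules. How high, then, is the saddle point? The calculation finds a 20.5 kcal/mol barrier in electronic energy above the separated molecules at ωB97M-V/def2-TZVP//B3LYP-D3(BJ)/def2-SVP in the gas phase. The blind forecast of 23.0 kcal/mol for the barrier in electronic energy above the separated molecules at ωB97M-V/def2-TZVP//B3LYP-D3(BJ)/def2-SVP in the gas phase lies 2.5 kcal/mol over the calculated value.

Is that the only barrier one can quote? Next comes a 21.2 kcal/mol barrier in electronic energy with zero-point energy above the separated molecules at ωB97M-V/def2-TZVP//B3LYP-D3(BJ)/def2-SVP in the gas phase. Beside it stands a 20.8 kcal/mol barrier in enthalpy above the separated molecules at ωB97M-V/def2-TZVP//B3LYP-D3(BJ)/def2-SVP in the gas phase. What of the free energy? The computed answer is a 33.7 kcal/mol barrier in free energy (harmonic, 1 atm) above the separated molecules at ωB97M-V/def2-TZVP//B3LYP-D3(BJ)/def2-SVP in the gas phase. And if the low modes are handled another way? Then one reads a 34.5 kcal/mol barrier in free energy (low modes after Grimme, 1 atm) above the separated molecules at ωB97M-V/def2-TZVP//B3LYP-D3(BJ)/def2-SVP in the gas phase.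

A standard state says at which concentration or pressure each molecule is counted, and for a dissolved species it is a fixed concentration rather than a fixed gas pressure. On that footing the step has a 31.8 kcal/mol barrier in free energy (harmonic, 1 M) above the separated molecules at ωB97M-V/def2-TZVP//B3LYP-D3(BJ)/def2-SVP in the gas phase. With the low modes handled the other way, the step has a 32.6 kcal/mol barrier in free energy (low modes after Grimme, 1 M) above the separated molecules at ωB97M-V/def2-TZVP//B3LYP-D3(BJ)/def2-SVP in the gas phase.

Does the answer hang on the method? On the geometries optimised at B3LYP-D3(BJ)/def2-SVP, the saddle point's and those of the minima on both sides, the barrier in electronic energy above the separated molecules in the gas phase comes to 14.9 kcal/mol at B3LYP-D3(BJ)/def2-SVP, 19.1 kcal/mol at M06-2X/6-31G(d), 20.5 kcal/mol at ωB97X-D/6-311+G(d,p) and 20.5 kcal/mol at ωB97M-V/def2-TZVP. Taken singly, going from B3LYP-D3(BJ)/def2-SVP to M06-2X/6-31G(d)//B3LYP-D3(BJ)/def2-SVP, in electronic energy in the gas phase, raises the barrier, counted from the separated molecules, by 4.2 kcal/mol. Likewise, going from B3LYP-D3(BJ)/def2-SVP to ωB97X-D/6-311+G(d,p)//B3LYP-D3(BJ)/def2-SVP, in electronic energy in the gas phase, raises the barrier, counted from the separated molecules, by 5.6 kcal/mol.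

What happens once a surrounding medium is modelled? Going from the gas phase to a conductor-like polarizable continuum model of acetonitrile at B3LYP-D3(BJ)/def2-SVP, in electronic energy, raises the barrier, counted from the separated molecules, by 2.1 kcal/mol. A second model of that solvent answers that going from the gas phase to the SMD (solvation model based on density) continuum model of acetonitrile at B3LYP-D3(BJ)/def2-SVP, in electronic energy, raises the barrier, counted from the separated molecules, by 1.4 kcal/mol. For the other solvent, going from the gas phase to a conductor-like polarizable continuum model of toluene at B3LYP-D3(BJ)/def2-SVP, in electronic energy, raises the barrier, counted from the separated molecules, by 1.2 kcal/mol. Its second model adds that going from the gas phase to the SMD (solvation model based on density) continuum model of toluene at B3LYP-D3(BJ)/def2-SVP, in electronic energy, moves the barrier, counted from the separated molecules, by 0.5 kcal/mol, which counts as about the same.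

Where does the step lead? The path has a reaction energy in electronic energy between the minima at the two ends of the path at ωB97M-V/def2-TZVP//B3LYP-D3(BJ)/def2-SVP in the gas phase that comes to -73.8 kcal/mol. The calculation returns a reaction energy in electronic energy between the minima at the two ends of the path at B3LYP-D3(BJ)/def2-SVP in the gas phase that comes to -72.4 kcal/mol. The step yields a reaction energy in electronic energy between the separate, relaxed molecules of the two sides at ωB97M-V/def2-TZVP//B3LYP-D3(BJ)/def2-SVP in the gas phase that comes to -79.3 kcal/mol. The blind forecast of -57.0 kcal/mol for the reaction energy in electronic energy between the separate, relaxed molecules of the two sides at ωB97M-V/def2-TZVP//B3LYP-D3(BJ)/def2-SVP in the gas phase lies 22.3 kcal/mol over the calculated value.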